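The forecaster thought of a cycloaddition on seeing the two structures, one that would close a ring of four atoms. Partner A is `O=[C:2]=[CH:8]F`, which bears C2 and C8, and partner B is `CC(C)(C)[CH:5]=[O:1]`, which bears O1 and C5. The drawings demand two new bonds, C2-O1 and C8-C5. In the product as drawn, a tert-butyl group stands on C5, fluorine stands on C8, and C2 keeps its carbonyl oxygen.

What can a reader with only these drawings conclude? The forecaster reasoned that O1 would act as the nucleophilic end and attack the electrophilic central carbon C2. It argued that fluorine on C8 should stabilise negative charge gathering there as O1 adds to C2. From this the forecaster inferred that C2-O1 would be fairly advanced at the saddle point and that C8-C5 would stay quite long and weakly formed. It concluded that the transition state would be central overall.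

What of the height? The forecaster judged that a thermal reaction with no catalyst would not come easily. It thought the tert-butyl group on C5 would raise the barrier somewhat. It reasoned that the barrier should mainly reflect the cost of forming the four-membered ring.

A sceptic wants these claims tested one at a time, and each test needs a stated yardstick. For every energy that comes up here, barriers are counted from the complex of the two partners; unless something else is named they are given in free energy (low modes after Grimme, 1 atm), in the gas phase, at ωB97M-V/def2-TZVP//B3LYP-D3(BJ)/def2-SVP. Geometry comes up for testing before any height.

What separates O1 from C2 at the saddle point? The optimised structure has C2-O1 measuring 1.75 Å at the transition state. The forecast of 1.82 Å for C2-O1 is 0.07 Å longer than the calculated value and counts as a hit. And how much room remains between C8 and C5? In the calculation one finds C8-C5 measuring 2.46 Å. The forecast of 2.40 Å for C8-C5 is 0.06 Å shorter than the calculated value and counts as a hit.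

Two lengths need a reference. What do the finished bonds measure? The computed product supplies it, with C2-O1 measuring 1.37 Å at the product end of the path and C8-C5 measuring 1.54 Å.

A second yardstick is the bond order, and here the bond orders are of Wiberg's kind, in the IAO basis and the charges are IAO charges, at B3LYP-D3(BJ)/def2-SVP. What do the new bonds carry at the saddle point? The structure shows C2-O1 with a bond order of 0.46 at the transition state and C8-C5 with a bond order of 0.23. The bonds already present need checking as well: here the calculation has C8-C2 with a bond order of 1.39 and C5-O1 with a bond order of 1.48. Does anything interrupt the way between the two ends? The path has a single stage. How do the bond orders translate into progress along that path? C2-O1 has made 40% of its change in bond order at the transition state, and C8-C5 has made 23% of its change in bond order. The two forming bonds have made 32% of their change in bond order on average. The blind forecast that the transition state would be central does not hold: the saddle point is early.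

Now the energy of reaching that geometry, with the accounts kept partner by partner. What does each partner pay for its deformation? The electronic distortion energy of partner A at B3LYP-D3(BJ)/def2-SVP in the gas phase, 17.4 kcal/mol, is larger than that of partner B, 4.3 kcal/mol. Against that cost stands an electronic interaction energy of -14.5 kcal/mol between the two distorted partners at the transition state at B3LYP-D3(BJ)/def2-SVP in the gas phase. Do the accounts close? The 17.4 kcal/mol of electronic energy to distort partner A, the 4.3 kcal/mol of electronic energy to distort partner B and the electronic interaction energy of -14.5 kcal/mol between them add up to the barrier of 7.2 kcal/mol in electronic energy above the separated molecules at B3LYP-D3(BJ)/def2-SVP in the gas phase.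

Which pair of frontier orbitals lies nearer in energy? The gap from the HOMO of partner B to the LUMO of partner A at B3LYP-D3(BJ)/def2-SVP, 4.7 eV, is smaller than the gap from the HOMO of partner A to the LUMO of partner B at B3LYP-D3(BJ)/def2-SVP, 5.9 eV. Does charge cross between the molecules? Partner B has given up 0.10 e of charge at the transition state, and partner A has taken up 0.10 e of charge at the transition state.

How far apart in energy are the two ends of the path? The calculation arrives at a reaction energy of -33.2 kcal/mol in free energy (low modes after Grimme, 1 atm) between the minima at the two ends of the path at ωB97M-V/def2-TZVP//B3LYP-D3(BJ)/def2-SVP in the gas phase.

One height is still owed, the free-energy climb from the complex. Here the computed answer is a 19.4 kcal/mol barrier in free energy (low modes after Grimme, 1 atm) above the complex of the two partners at ωB97M-V/def2-TZVP//B3LYP-D3(BJ)/def2-SVP in the gas phase. The blind forecast of 27.0 kcal/mol for the barrier in free energy (low modes after Grimme, 1 atm) above the complex of the two partners at ωB97M-V/def2-TZVP//B3LYP-D3(BJ)/def2-SVP in the gas phase lies 7.6 kcal/mol over the calculated value.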